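`FC(F)(F)c1ccc([C:3]#[CH:6])cc1.C[S:5][OH:9]`

The bonds to sort out are C3-H9, C6-S5 and O9-H9, all in `FC(F)(F)c1ccc([C:3]#[CH:6])cc1.C[S:5][OH:9]>>C[S@:5](/[CH:6]=[CH:3]/c1ccc(C(F)(F)F)cc1)=[O:9]`. As drawn, from left to right, this step is a syn addition of a sulfenic acid to an alkyne over five centres, giving the vinyl sulfoxide.

C3-H9 and C6-S5 are the new bonds on the product side, and O9-H9 is gone. H9 changes partners: it starts on O9 of the acid and ends on C3. The left side has two molecules. One is an aryl alkyne: a benzene ring with a trifluoromethyl group para to the alkyne, C3 being the alkyne carbon on the ring and C6 the terminal carbon with its own hydrogen. The other is methanesulfenic acid, a methyl group on S5 and a hydroxyl group made up of O9 and H9. The right side is one molecule, the vinyl sulfoxide, with S5 on the terminal carbon C6. C3-C6 drops from a triple to a double bond. The sulfur-oxygen bond is drawn single in the acid and double in the sulfoxide, and O9 carries no hydrogen there. C3 starts with the ring as its one substituent and now carries the former H9 as well; C6 carries S5 beside its own hydrogen, so each alkene carbon has one hydrogen. The double bond is drawn with the ring on C3 and S5 on C6 on opposite sides, which places H9 and S5 on the same side. S5 is a stereocentre in the product, drawn with one definite configuration.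

The class is one in which two molecules become one; both reaction energies are differences between the separate, relaxed molecules of the two sides, product side less reactant side; a single level serves throughout, B3LYP-D3(BJ)/def2-SVP in the gas phase, for geometries and harmonic frequencies too; 298.15 K, every species an ideal gas at 1 atm. This step's reaction energy is -26.4 kcal/mol in electronic energy and -11.6 kcal/mol in free energy: a correction of +14.8 kcal/mol. Two molecules end as one, so free motion has turned into vibration: the entropy term alone comes to +12.7 kcal/mol; the rest of the correction, +2.1 kcal/mol, is zero-point energy and thermal enthalpy. Taking every class together, over 22,021 computed steps in which two molecules become one, none larger than 28 non-hydrogen atoms, the correction has a median of +18.1 kcal/mol, and four in five lie between +16.1 kcal/mol and +19.7 kcal/mol; a step of an unknown class can go by this: add 18.1 kcal/mol to its electronic reaction energy, give or take 2.0 kcal/mol. The margin is too narrow for some kinds of joining, though, whose correction is only about 15 kcal/mol. The 289 steps counted for this class have their median correction at +15.2 kcal/mol, and four in five of the corrections lie between +14.0 kcal/mol and +16.5 kcal/mol; this step lies inside that range. Knowing the class sharpens the estimate: add 15.2 kcal/mol to the electronic reaction energy of a further step to reach the one in free energy, margin 1.3 kcal/mol, as far as that range reaches from the median; it is the correction's spread that the margin measures: how accurate the reaction energy is at this level is another matter. Here the rule by the count of molecules yields -8.3 kcal/mol and the calculation -11.6 kcal/mol: a gap of 3.3 kcal/mol, outside that rule's margin of 2.0 kcal/mol. The class's rule, worked likewise: -26.4 kcal/mol plus 15.2 kcal/mol gives -11.2 kcal/mol, 0.4 kcal/mol from the computed -11.6 kcal/mol, inside the class's margin of 1.3 kcal/mol; the nearer estimate is the class's.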